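Two bonds have to break in `O=[C:2]1[CH2:7][C@@H:1](c2ccccn2)[CH2:6]1>>O=[C:2]=[CH2:7].c1ccc([CH:1]=[CH2:6])nc1`: C7-C1 and C6-C2. The four-membered ring of `O=[C:2]1[CH2:7][CH:1](c2ccccn2)[CH2:6]1` holds the carbonyl carbon C2, the methylene carbons C7 and C6, and C1, which carries the pyridine ring. Each of the two remaining ring bonds, C7-C2 and C1-C6, rises to a double bond. C2 and C7 end up in `C=C=O`, while C1 and C6 end up in `C=Cc1ccccn1`. The step drawn here, read from left to right, is a [2+2] cycloreversion of a cyclobutanone to a ketene and an alkene.

The saddle point of this step and the minima on both sides were optimised at B3LYP-D3(BJ)/def2-SVP, and every other level here is a single point on those geometries. How high is the barrier at the level of the geometry? What do the other levels give for this saddle point, and how far does each stand from the first value?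

What follows is electronic energy at B3LYP-D3(BJ)/def2-SVP in the gas phase wherever nothing else is named, with each barrier counted from the reactant at its lowest located minimum. The calculation finds a 43.8 kcal/mol barrier in electronic energy above the reactant at its lowest located minimum at B3LYP-D3(BJ)/def2-SVP in the gas phase for the step. With another basis set under the same density functional, the step shows a 43.3 kcal/mol barrier in electronic energy above the reactant at its lowest located minimum at B3LYP-D3(BJ)/6-31G(d)//B3LYP-D3(BJ)/def2-SVP in the gas phase. A second density functional on the first basis set brings a 50.9 kcal/mol barrier in electronic energy above the reactant at its lowest located minimum at PBE0-D3(BJ)/def2-SVP//B3LYP-D3(BJ)/def2-SVP in the gas phase. A third density functional on that basis set brings a 55.5 kcal/mol barrier in electronic energy above the reactant at its lowest located minimum at ωB97X-D/def2-SVP//B3LYP-D3(BJ)/def2-SVP in the gas phase. On a further basis set, this third density functional brings a 51.6 kcal/mol barrier in electronic energy above the reactant at its lowest located minimum at ωB97X-D/def2-TZVP//B3LYP-D3(BJ)/def2-SVP in the gas phase. A fourth density functional on that same basis set brings a 49.3 kcal/mol barrier in electronic energy above the reactant at its lowest located minimum at M06-2X/def2-TZVP//B3LYP-D3(BJ)/def2-SVP in the gas phase.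

Now the reaction energies, in the same sequence of levels. The step as drawn carries a reaction energy of 25.8 kcal/mol in electronic energy between the separate, relaxed molecules of the two sides at B3LYP-D3(BJ)/def2-SVP in the gas phase. The next entry is a reaction energy of 27.5 kcal/mol in electronic energy between the separate, relaxed molecules of the two sides at B3LYP-D3(BJ)/6-31G(d)//B3LYP-D3(BJ)/def2-SVP in the gas phase. Then comes a reaction energy of 34.9 kcal/mol in electronic energy between the separate, relaxed molecules of the two sides at PBE0-D3(BJ)/def2-SVP//B3LYP-D3(BJ)/def2-SVP in the gas phase. After it stands a reaction energy of 32.8 kcal/mol in electronic energy between the separate, relaxed molecules of the two sides at ωB97X-D/def2-SVP//B3LYP-D3(BJ)/def2-SVP in the gas phase. The same density functional on its further basis set brings a reaction energy of 26.8 kcal/mol in electronic energy between the separate, relaxed molecules of the two sides at ωB97X-D/def2-TZVP//B3LYP-D3(BJ)/def2-SVP in the gas phase. The sequence closes with a reaction energy of 23.8 kcal/mol in electronic energy between the separate, relaxed molecules of the two sides at M06-2X/def2-TZVP//B3LYP-D3(BJ)/def2-SVP in the gas phase.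

How far, then, does each barrier stand from the one at the level of the geometry? For the change of basis set, set against B3LYP-D3(BJ)/def2-SVP, B3LYP-D3(BJ)/6-31G(d)//B3LYP-D3(BJ)/def2-SVP moves the barrier, counted from the reactant at its lowest located minimum, by 0.5 kcal/mol, which counts as about the same, both in electronic energy in the gas phase. Turning to the second density functional, set against B3LYP-D3(BJ)/def2-SVP, PBE0-D3(BJ)/def2-SVP//B3LYP-D3(BJ)/def2-SVP raises the barrier, counted from the reactant at its lowest located minimum, by 7.1 kcal/mol, both in electronic energy in the gas phase. For the third density functional, set against B3LYP-D3(BJ)/def2-SVP, ωB97X-D/def2-SVP//B3LYP-D3(BJ)/def2-SVP raises the barrier, counted from the reactant at its lowest located minimum, by 11.7 kcal/mol, both in electronic energy in the gas phase. On its further basis set, set against B3LYP-D3(BJ)/def2-SVP, ωB97X-D/def2-TZVP//B3LYP-D3(BJ)/def2-SVP raises the barrier, counted from the reactant at its lowest located minimum, by 7.8 kcal/mol, both in electronic energy in the gas phase. Lastly, for the fourth density functional, set against B3LYP-D3(BJ)/def2-SVP, M06-2X/def2-TZVP//B3LYP-D3(BJ)/def2-SVP raises the barrier, counted from the reactant at its lowest located minimum, by 5.5 kcal/mol, both in electronic energy in the gas phase.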